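Boron and hydrogen both have to land on the triple bond here, so which of the two new bonds is further along at the transition state? Look at the step as drawn: `FC(F)(F)OC[C:3]#[CH:9].C[BH:4]C>>C[B:4](C)/[CH:9]=[CH:3]/COC(F)(F)F`. As drawn, from left to right, this step is a hydroboration of an alkyne by a free monomeric borane, boron and hydrogen adding to one side over four centres. To fix the names, partner A is `[CH:9]#[C:3]COC(F)(F)F`, which bears C3 and C9, and partner B is `C[BH:4]C`, which bears B4 and H4.

Now read the drawing with me. C9 is the terminal carbon of the triple bond and keeps its own hydrogen. C3 is the inner carbon, and it carries the methylene group that leads through oxygen to the trifluoromethyl group. B4 carries two methyl groups and H4. What has to change? C9-B4 forms, C3-H4 forms, and B4-H4 breaks. In the product, C9-C3 is drawn as a double bond. That leaves you with several open questions. Do the three bonds keep pace? Which partner gives electrons? What does each partner pay to get into shape? How high is the climb, and where does the step end?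

Begin with the geometry. The path has a single stage. The calculation locates a saddle point with a single imaginary frequency of 258i cm-1. The optimised structure there has 1.82 Å for C9-B4 and 1.93 Å for C3-H4 and 1.24 Å for B4-H4 at the transition state. For scale, the ends of the path have B4-H4 measuring 1.22 Å at the reactant end of the path, C9-B4 measuring 1.56 Å at the product end of the path and C3-H4 measuring 1.10 Å.

Now you need a common scale for the three bonds: charges are IAO charges and bond orders are Wiberg bond orders in the IAO basis, at B3LYP-D3(BJ)/def2-SVP. On that scale, C9-B4 has covered 45% of the way to its product bond order at the transition state, C3-H4 has covered 9% of the way to its product bond order and B4-H4 has covered 17% of the way to its product bond order. So which of the two new bonds is it? At the transition state, C3-H4 is less advanced than C9-B4, because the bond order of C3-H4 at the transition state, 0.09, is smaller than that of C9-B4, 0.49. And where does the saddle point lie between the two ends? The three forming and breaking bonds have made 24% of their change in bond order on average at the transition state, and the saddle point is early.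

Which way do the electrons go? Partner A has given up 0.23 e of charge at the transition state, and partner B has taken up 0.23 e of charge at the transition state. Look at the boron atom itself: the calculation has B4 with a charge of 0.21 e at the reactant end of the path, and then B4 with a charge of 0.03 e at the transition state. Turn to the frontier orbitals for the same question: the gap from the HOMO of partner A to the LUMO of partner B at B3LYP-D3(BJ)/def2-SVP, 7.3 eV, is smaller than the gap from the HOMO of partner B to the LUMO of partner A at B3LYP-D3(BJ)/def2-SVP, 8.4 eV.

Now for the energies. The setting, unless another is named: free energy (harmonic, 1 atm), ωB97M-V/def2-TZVP//B3LYP-D3(BJ)/def2-SVP, the gas phase, with a barrier measured from the complex of the two partners. What does it cost to bend each partner into shape? The electronic distortion energy of partner A at B3LYP-D3(BJ)/def2-SVP in the gas phase, 5.1 kcal/mol, is smaller than that of partner B, 17.0 kcal/mol. Against that cost stands an electronic interaction energy of -21.6 kcal/mol between the two distorted partners at the transition state at B3LYP-D3(BJ)/def2-SVP in the gas phase.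

So how high is the climb? The calculation gives a 9.3 kcal/mol barrier at ωB97M-V/def2-TZVP//B3LYP-D3(BJ)/def2-SVP in the gas phase, in free energy (harmonic, 1 atm), above the complex of the two partners. And where does the step end? In the calculation it ends with a reaction energy of -45.5 kcal/mol at ωB97M-V/def2-TZVP//B3LYP-D3(BJ)/def2-SVP in the gas phase, in free energy (harmonic, 1 atm), between the minima at the two ends of the path.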